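On the board stands `CC(=O)[C:7]([CH:3]=[CH2:4])=[CH2:9].N#Cc1cccc([CH:5]=[O:1])c1>>CC(=O)[C:7]1=[CH:3][CH2:4][O:1][C@H:5](c2cccc(C#N)c2)[CH2:9]1`, and we start with the bonds: C9-C5 and C4-O1 have to be made. The left-hand molecule carries an acetyl group on C7, with a methylene end at C9 and a vinyl arm that ends in C4. The chain C9, C7, C3, C4 is therefore the carbon stretch that reacts. The other molecule brings its aldehyde, C5 and O1, on a benzene ring that also bears a cyano group. In the drawing, C5-O1 drops to a single bond, as do C9-C7 and C3-C4, while C7-C3 rises to a double bond. Count around the product `CC(=O)[C:7]1=[CH:3][CH2:4][O:1][C@H:5](c2cccc(C#N)c2)[CH2:9]1` and C7, C3, C4, O1, C5 and C9 make a six-membered ring. The step drawn here, read from left to right, is a hetero-Diels-Alder reaction of a diene with a heterodienophile.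

We have the structures from B3LYP-D3(BJ)/def2-SVP, where the saddle point and the minima on both sides were optimised. The shape of the transition state is endo. The other two levels, PBE0-D3(BJ)/def2-SVP and PBE0-D3(BJ)/def2-TZVP, are single points on those same structures. So we have two questions for the board. Which way does the barrier shift at each of these levels, and by how much? And what is the barrier at each one? For all that comes, unless the sentence names something else, read every energy as electronic energy at B3LYP-D3(BJ)/def2-SVP in the gas phase and every barrier as measured from the separated molecules.

Let us hold the basis set and take the shift to the other level that shares it. Going from B3LYP-D3(BJ)/def2-SVP to PBE0-D3(BJ)/def2-SVP//B3LYP-D3(BJ)/def2-SVP, in electronic energy in the gas phase, lowers the barrier, counted from the separated molecules, by 2.2 kcal/mol. Now the basis set changes as well, and we ask the same question again. Going from B3LYP-D3(BJ)/def2-SVP to PBE0-D3(BJ)/def2-TZVP//B3LYP-D3(BJ)/def2-SVP, in electronic energy in the gas phase, moves the barrier, counted from the separated molecules, by 0.6 kcal/mol: the two values count as about the same.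

With both shifts written down, we turn to the barriers themselves, in the same order. Level after level on the same structures (the saddle point and the minima on both sides, from B3LYP-D3(BJ)/def2-SVP), the barrier in electronic energy above the separated molecules in the gas phase reads 13.5 kcal/mol at B3LYP-D3(BJ)/def2-SVP, 11.3 kcal/mol at PBE0-D3(BJ)/def2-SVP and 14.1 kcal/mol at PBE0-D3(BJ)/def2-TZVP.

That leaves the far end of the step, where the ring is closed, and we take the same three levels in turn. We begin on the geometry's own level, which gives a -29.1 kcal/mol reaction energy at B3LYP-D3(BJ)/def2-SVP in the gas phase, in electronic energy, between the separate, relaxed molecules of the two sides. Beside it we write a -38.4 kcal/mol reaction energy at PBE0-D3(BJ)/def2-SVP//B3LYP-D3(BJ)/def2-SVP in the gas phase, in electronic energy, between the separate, relaxed molecules of the two sides. The last entry on the board is a -34.0 kcal/mol reaction energy at PBE0-D3(BJ)/def2-TZVP//B3LYP-D3(BJ)/def2-SVP in the gas phase, in electronic energy, between the separate, relaxed molecules of the two sides.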